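Start with what sits at the reacting atoms: in `C1CC(/[N:7]=[CH:1]/[CH:8]=[N+:6]=[N-:4])C1>>C1CC([n:7]2[n:4][n:6][cH:8][cH:1]2)C1` you find a cyclobutyl group on N7, the imine nitrogen, and a diazo group at the other end of the chain, with C8 as its carbon and N4 as its terminal nitrogen. The step drawn here, read from left to right, is a ring closure of an alpha-diazoimine to a 1,2,3-triazole. What else does the chain carry? One hydrogen sits on C1 and one on C8, and N4 bears no substituent. The left side is an open chain, with N7 double-bonded to C1 and C1 single-bonded to C8. The diazo unit carries the formal charges: plus on N6, minus on N4. And the right side? You have a neutral triazole, and its ring has five atoms. Which bond is new? N7-N4 forms, and this new bond closes the ring. Which bond is gone? None of the drawn bonds breaks. Write the ring with alternating bonds: N7-C1 and C8-N6 each drop to a single bond, and C1-C8 rises to a double bond. Everything here is at B3LYP-D3(BJ)/def2-SVP in the gas phase, the geometries and harmonic frequencies too; in this class one molecule becomes another; both reaction energies are differences between the reactant and the product, each at its lowest located minimum, product side less reactant side. This step's reaction energy is -22.5 kcal/mol in electronic energy and -19.9 kcal/mol with zero-point energy: a correction of +2.6 kcal/mol. Zero-point energy is what vibrations hold even at absolute zero; the number of molecules stays the same, so no free motion is traded for vibration: the correction comes from vibrations that have grown stiffer or softer. Over all 14,077 computed steps in which one molecule becomes another, whatever their class, none larger than 26 non-hydrogen atoms, the median of the corrections is 0.0 kcal/mol and four in five fall between -0.9 kcal/mol and +1.8 kcal/mol; for a step whose class is not counted, that gives: the electronic reaction energy as it stands, margin 1.8 kcal/mol. For the 92 steps counted in this class alone the correction has a median of +2.1 kcal/mol and spans +1.8 kcal/mol to +2.5 kcal/mol in four cases of five; this step lies over that range. The finer rule puts the reaction energy with zero-point energy of a further step of the class at its electronic reaction energy plus 2.1 kcal/mol, margin 0.4 kcal/mol (how far that range reaches from its median); it is the correction's spread that the margin measures: how accurate the reaction energy is at this level is another matter. Worked on this step, the rule by the count of molecules keeps -22.5 kcal/mol; computed: -19.9 kcal/mol; 2.6 kcal/mol apart, outside the count's margin of 1.8 kcal/mol. By the class's rule the estimate is -22.5 kcal/mol plus 2.1 kcal/mol, or -20.4 kcal/mol: a gap of 0.5 kcal/mol to the computed -19.9 kcal/mol, outside that rule's margin of 0.4 kcal/mol; of the two the class's rule lands nearer.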